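`O[CH:1]1[CH:2]=[N:4][CH2:8]1`

The step breaks one bond, C1-C8, and forms none. Around that cleavage the drawn structures redistribute the remaining bonds: C1-C2 rises to a double bond, C2-N4 drops to a single bond, and C8-N4 rises to a double bond. The reactant `O[CH:1]1[CH:2]=[N:4][CH2:8]1` is a ring of four atoms that carries a hydroxyl group on C1. The product `O/[CH:1]=[CH:2]/[N:4]=[CH2:8]` is an open chain in which the same hydroxyl group stands at one end and the methylene carbon C8 at the other.

At the saddle point the reacting atoms form a ring of four atoms. All four bonds that change lie among C1, C2, N4 and C8, and the hydroxyl oxygen keeps its bond to C1 throughout.

A barrier quoted for such a ring opening is always a barrier at some level of theory. The convention for what comes next has to be fixed at this point: the level is B3LYP-D3(BJ)/def2-SVP in the gas phase and the energies are given in electronic energy, unless something else is named; a barrier is counted from the minimum at the reactant end of the path. The saddle point and the minima on both sides were optimised at this level only, and the two other levels considered are single points on those structures. What does each of them do to the barrier, and by how much? What becomes of the reaction energy?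

Taking the shifts in turn, set against B3LYP-D3(BJ)/def2-SVP, M06-2X/def2-TZVP//B3LYP-D3(BJ)/def2-SVP raises the barrier, counted from the minimum at the reactant end of the path, by 3.6 kcal/mol, both in electronic energy in the gas phase. For the other level, set against B3LYP-D3(BJ)/def2-SVP, ωB97M-V/def2-TZVP//B3LYP-D3(BJ)/def2-SVP raises the barrier, counted from the minimum at the reactant end of the path, by 4.0 kcal/mol, both in electronic energy in the gas phase.

The barriers themselves can then be set side by side in the same order: with the saddle point and the minima on both sides kept as optimised at B3LYP-D3(BJ)/def2-SVP, the barrier in electronic energy above the minimum at the reactant end of the path in the gas phase comes to 24.2 kcal/mol at B3LYP-D3(BJ)/def2-SVP, 27.8 kcal/mol at M06-2X/def2-TZVP and 28.2 kcal/mol at ωB97M-V/def2-TZVP.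

The reaction energies are a separate matter, and they concern the two minima alone. At the geometry's own level the ring opening has a reaction energy in electronic energy between the minima at the two ends of the path at B3LYP-D3(BJ)/def2-SVP in the gas phase that comes to -10.3 kcal/mol. The next level in the sequence yields a reaction energy in electronic energy between the minima at the two ends of the path at M06-2X/def2-TZVP//B3LYP-D3(BJ)/def2-SVP in the gas phase that comes to -6.4 kcal/mol. The remaining level returns a reaction energy in electronic energy between the minima at the two ends of the path at ωB97M-V/def2-TZVP//B3LYP-D3(BJ)/def2-SVP in the gas phase that comes to -4.3 kcal/mol.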